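Bonds first, read off `C/[N:3]=[CH:8]/[C:9](C(F)(F)F)=[N+:6]=[N-:4]>>C[n:3]1[cH:8][c:9](C(F)(F)F)[n:6][n:4]1`: N3-N4 is the one new bond, and no pair of bonded atoms comes apart. In one way of drawing the ring with alternating bonds, N3-C8 and C9-N6 drop to single bonds and C8-C9 rises to a double bond.

The step drawn here, read from left to right, is a ring closure of an alpha-diazoimine to a 1,2,3-triazole.

Reading the left side: N3 carries the methyl group and is double-bonded to C8. C8 carries the one hydrogen and is joined to C9. C9 carries the trifluoromethyl group and the diazo unit, which runs from C9 through N6 to N4, with a formal plus charge on N6 and a formal minus charge on N4. The five atoms N3, C8, C9, N6 and N4 form an open chain with N3 and N4 at its two ends, so joining those ends closes a five-membered ring with three nitrogens. On the right side the methyl group is still on N3, the trifluoromethyl group is still on C9, N6 stands between C9 and N4, and both formal charges are gone.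

The saddle point and the minima on both sides were optimised at B3LYP-D3(BJ)/def2-SVP in the gas phase. Every other level here is a single point on those geometries. Open questions for my notes: how high is the barrier to this closure, how far does that number differ from level to level, and what happens to the reaction energy?

Convention before any energy: unless something else is named, an energy here is an electronic energy at B3LYP-D3(BJ)/def2-SVP in the gas phase, and a barrier is counted from the reactant at its lowest located minimum.

Shifts come first, one level at a time, all on the same structures.

In electronic energy in the gas phase, the change from B3LYP-D3(BJ)/def2-SVP to M06-2X/def2-TZVP//B3LYP-D3(BJ)/def2-SVP raises the barrier, counted from the reactant at its lowest located minimum, by 4.4 kcal/mol.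

The next single point keeps the basis set of the geometry's own level and changes the functional.

In electronic energy in the gas phase, the change from B3LYP-D3(BJ)/def2-SVP to PBE0-D3(BJ)/def2-SVP//B3LYP-D3(BJ)/def2-SVP moves the barrier, counted from the reactant at its lowest located minimum, by 0.3 kcal/mol, which counts as about the same.

The third keeps that same functional and changes the basis set.

In electronic energy in the gas phase, the change from B3LYP-D3(BJ)/def2-SVP to PBE0-D3(BJ)/def2-TZVP//B3LYP-D3(BJ)/def2-SVP raises the barrier, counted from the reactant at its lowest located minimum, by 1.3 kcal/mol.

And the barriers themselves, in that same order?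

Keeping the structures of the saddle point and of the minima on both sides as B3LYP-D3(BJ)/def2-SVP gave them, the barrier in electronic energy above the reactant at its lowest located minimum in the gas phase is 6.3 kcal/mol at B3LYP-D3(BJ)/def2-SVP, 10.7 kcal/mol at M06-2X/def2-TZVP, 6.5 kcal/mol at PBE0-D3(BJ)/def2-SVP and 7.5 kcal/mol at PBE0-D3(BJ)/def2-TZVP.

Now the two ends of the step, the open chain and the closed ring. Going from `C/N=C/C(=[N+]=[N-])C(F)(F)F` to `Cn1cc(C(F)(F)F)nn1`, the calculation arrives at a -23.7 kcal/mol reaction energy in electronic energy between the separate, relaxed molecules of the two sides at B3LYP-D3(BJ)/def2-SVP in the gas phase.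

The first single point puts the same pair of structures at a -25.9 kcal/mol reaction energy in electronic energy between the separate, relaxed molecules of the two sides at M06-2X/def2-TZVP//B3LYP-D3(BJ)/def2-SVP in the gas phase.

Next comes a -29.8 kcal/mol reaction energy in electronic energy between the separate, relaxed molecules of the two sides at PBE0-D3(BJ)/def2-SVP//B3LYP-D3(BJ)/def2-SVP in the gas phase.

The third single point closes my notes with a -28.4 kcal/mol reaction energy in electronic energy between the separate, relaxed molecules of the two sides at PBE0-D3(BJ)/def2-TZVP//B3LYP-D3(BJ)/def2-SVP in the gas phase.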